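Start with what has to be made and what has to change, and keep your eye on the labels in the reaction `O=[C:1]=[C:3](F)F.N#C[C:6]#[CH:8]>>N#C[C:6]1=[CH:8][C:1](=O)[C:3]1(F)F`. Two bonds form, C3-C6 and C1-C8, and each of them joins one partner to the other. No bond breaks outright. C3-C1 drops to a single bond, and C6-C8, a triple bond on the left of the arrow, stands as a double bond on the right.

Now read the atoms off with me. In the ketene `O=[C:1]=[C:3](F)F`, C1 carries the oxygen and C3 carries the two fluorines. In the alkyne `[CH:8]#[C:6]C#N`, C6 carries the cyano group and C8 carries the hydrogen. You can check that the carbon-oxygen bond at C1 is drawn double on both sides of the arrow, and that the cyano group on C6 and the two fluorines on C3 are also drawn alike on both sides. The product `N#C[C:6]1=[CH:8][C:1](=O)[C:3]1(F)F` holds a four-membered ring. Walk around it and you meet C1, C3, C6 and C8 in turn. The step drawn here, read from left to right, is a [2+2] cycloaddition of a ketene with an alkyne to a cyclobutenone.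

A word on the numbers to come: energies are given in electronic energy at B3LYP-D3(BJ)/def2-SVP in the gas phase and a barrier is counted from the complex of the two partners, unless something else is named, and the bond orders are of Wiberg's kind, in the IAO basis.

Where does the transition state lie? The transition state lies at 12% of the stretch of the path in which the bonds change. Take the pair C1 and C8 and the pair C3 and C6, and see where they stand: 12% of the way along the stretch of the path in which the bonds change, the electronic energy at B3LYP-D3(BJ)/def2-SVP in the gas phase lies 10.8 kcal/mol above the complex of the two partners; C3-C6 measures 2.93 Å (bond order 0.08), C1-C8 measures 2.01 Å (0.32).

How high is the barrier? You are looking at a barrier of 10.8 kcal/mol in electronic energy above the complex of the two partners at B3LYP-D3(BJ)/def2-SVP in the gas phase. Beside it stands a barrier of 16.2 kcal/mol in electronic energy above the complex of the two partners at ωB97M-V/def2-TZVP//B3LYP-D3(BJ)/def2-SVP in the gas phase.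

How far have C1-C8 and C3-C6 come at the transition state? The two forming bonds have made 20% of their change in bond order at the transition state, on average: by that measure (under 40% early, over 60% late) it is early; where it lies on the way, in per cent of the stretch, is another measure. Which of the two has come further? At the transition state, C1-C8 is further along than C3-C6. Do they change together or one after the other? Along the path C1-C8 changes before C3-C6. Give each bond its place on the stretch: C1-C8 is half changed at 17% of the stretch of the path in which the bonds change, and C3-C6 is half changed at 68% of that stretch. The path runs in two stages through a single transition state, with no minimum between them.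

Now return to C3-C6 and C1-C8 once more: 100% of the way along the stretch of the path in which the bonds change, the electronic energy at B3LYP-D3(BJ)/def2-SVP in the gas phase lies 41.0 kcal/mol below the complex of the two partners; C3-C6 measures 1.71 Å (bond order 0.84), C1-C8 measures 1.49 Å (1.00). At 100% of that stretch the path is not yet at its end: the energy there lies 24.1 kcal/mol above the minimum at the product end of the path. The calculation gives a reaction energy of -65.1 kcal/mol in electronic energy between the minima at the two ends of the path at B3LYP-D3(BJ)/def2-SVP in the gas phase.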